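Question: how high is the barrier of the cycloaddition `C1CC1[C:8]([CH:3]=[CH2:6])=[CH2:9].C=C[CH:2]=[O:5]>>C=C[C@H:2]1[CH2:6][CH:3]=[C:8](C2CC2)[CH2:9][O:5]1`, and what does that phrase mean once the kind of energy, the level and the medium are varied?

Start with the groups on the reacting atoms. In `C1CC1[C:8]([CH:3]=[CH2:6])=[CH2:9]` the inner carbon C8 carries a cyclopropyl ring, while C6 and C9 are methylene ends. In `C=C[CH:2]=[O:5]` the aldehyde carbon C2 carries a vinyl group and is doubly bonded to O5. C6-C2 forms and C9-O5 forms, which closes a ring of six atoms; the transition state is endo. C6-C3 drops to a single bond, C8-C9 drops to a single bond, C2-O5 drops to a single bond, and C3-C8 rises to a double bond. The product is `C=C[C@H:2]1[CH2:6][CH:3]=[C:8](C2CC2)[CH2:9][O:5]1`.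

The forecaster reasoned that the polarized carbonyl group would make the two new bonds form unevenly. It reasoned that positive character would then spread over the allyl part of the diene, and that the cyclopropyl group should ease the climb. The forecaster thought that conjugation with the vinyl group would make the carbonyl group more reluctant. For the reaction energy, the forecaster argued that giving up a strong carbonyl pi bond and the conjugation of the enal should trim the gain.

A convention comes before any energy: unless something else is named, an energy here is an electronic energy at ωB97M-V/def2-TZVP on geometries from B3LYP-D3(BJ)/def2-SVP in the gas phase, and a barrier is counted from the separated molecules. For this saddle point the calculation gives a 28.2 kcal/mol barrier in electronic energy above the separated molecules at ωB97M-V/def2-TZVP//B3LYP-D3(BJ)/def2-SVP in the gas phase. The blind forecast of 23.5 kcal/mol for the barrier in electronic energy above the separated molecules at ωB97M-V/def2-TZVP//B3LYP-D3(BJ)/def2-SVP in the gas phase lies 4.7 kcal/mol under the calculated value. On the energy of the whole step, the blind forecast of -22.0 kcal/mol for the reaction energy in electronic energy between the separate, relaxed molecules of the two sides at ωB97M-V/def2-TZVP//B3LYP-D3(BJ)/def2-SVP in the gas phase lies 2.8 kcal/mol over the calculated value.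

Now the kind of energy. With vibrations included, going from electronic energy to electronic energy with zero-point energy at B3LYP-D3(BJ)/def2-SVP in the gas phase raises the barrier, counted from the separated molecules, by 1.7 kcal/mol. Next, going from electronic energy to enthalpy at B3LYP-D3(BJ)/def2-SVP in the gas phase moves the barrier, counted from the separated molecules, by 0.8 kcal/mol, which counts as about the same. The free energy of activation is the difference in free energy between the saddle point and the starting molecules, with thermal and entropic terms included at a stated standard state. The harmonic treatment yields a 42.5 kcal/mol barrier in free energy (harmonic, 1 atm) above the separated molecules at ωB97M-V/def2-TZVP//B3LYP-D3(BJ)/def2-SVP in the gas phase. Treating the low modes separately leads to a 43.2 kcal/mol barrier in free energy (low modes after Grimme, 1 atm) above the separated molecules at ωB97M-V/def2-TZVP//B3LYP-D3(BJ)/def2-SVP in the gas phase. Changing the standard state of the harmonic value leaves a 40.6 kcal/mol barrier in free energy (harmonic, 1 M) above the separated molecules at ωB97M-V/def2-TZVP//B3LYP-D3(BJ)/def2-SVP in the gas phase.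

Now the level of theory: on the geometries optimised at B3LYP-D3(BJ)/def2-SVP, the saddle point's and those of the minima on both sides, the barrier in electronic energy above the separated molecules in the gas phase comes to 22.2 kcal/mol at B3LYP-D3(BJ)/def2-SVP, 21.7 kcal/mol at B3LYP-D3(BJ)/6-31G(d), 20.1 kcal/mol at PBE0-D3(BJ)/def2-SVP, 26.1 kcal/mol at ωB97X-D/def2-SVP and 28.2 kcal/mol at ωB97M-V/def2-TZVP. Against the geometry's own level, in electronic energy in the gas phase, the change from B3LYP-D3(BJ)/def2-SVP to ωB97X-D/def2-SVP//B3LYP-D3(BJ)/def2-SVP raises the barrier, counted from the separated molecules, by 4.0 kcal/mol. Likewise, in electronic energy in the gas phase, the change from B3LYP-D3(BJ)/def2-SVP to PBE0-D3(BJ)/def2-SVP//B3LYP-D3(BJ)/def2-SVP lowers the barrier, counted from the separated molecules, by 2.1 kcal/mol.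

The medium comes at the end. For acetonitrile, going from the gas phase to the SMD (solvation model based on density) continuum model of acetonitrile at B3LYP-D3(BJ)/def2-SVP, in electronic energy, moves the barrier, counted from the separated molecules, by 0.5 kcal/mol, which counts as about the same. For toluene, going from the gas phase to the SMD (solvation model based on density) continuum model of toluene at B3LYP-D3(BJ)/def2-SVP, in electronic energy, moves the barrier, counted from the separated molecules, by 0.4 kcal/mol, which counts as about the same.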